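Groups first. In `N#Cc1ccc([C:5]2=[CH:2][CH2:1][S:8](=O)(=O)[CH2:3]2)cc1` the sulfur S8 carries two oxygens and stands in a five-membered ring, flanked by two methylene carbons, C1 and C3. C3 is bonded to C5. C5 carries the benzene ring, whose cyano group is para to that attachment, and C5 is doubly bonded to C2. C2 bears one hydrogen and is joined to C1. So the aryl group stands on the alkene carbon next to C3, while C1 has the unsubstituted alkene carbon C2 as its neighbour.

The step is `N#Cc1ccc([C:5]2=[CH:2][CH2:1][S:8](=O)(=O)[CH2:3]2)cc1>>N#Cc1ccc([C:5]([CH:2]=[CH2:1])=[CH2:3])cc1.O=[S:8]=O`. C1-S8 breaks and C3-S8 breaks, so two bonds are lost and the sulfur leaves with its oxygens as `O=S=O`. C1-C2 rises to a double bond, C5-C3 rises to a double bond, and C2-C5 drops to a single bond. What remains is the diene `[CH2:1]=[CH:2][C:5](=[CH2:3])c1ccc(C#N)cc1`, with the aryl group on C5.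

The saddle point and the minima on both sides were optimised at B3LYP-D3(BJ)/def2-SVP in gas phase, and every other level here is a single point on those geometries. Open questions: how high is the barrier to losing the sulfur dioxide, how far does that number differ from level to level, and what does each level give for the reaction energy?

Barriers are counted from the reactant at its lowest located minimum; unless something else is named they are given in electronic energy, in the gas phase, at B3LYP-D3(BJ)/def2-SVP.

Geometry's own level to start with: the calculation finds a barrier in electronic energy above the reactant at its lowest located minimum at B3LYP-D3(BJ)/def2-SVP in the gas phase that comes to 19.6 kcal/mol. Beside it stands a reaction energy in electronic energy between the separate, relaxed molecules of the two sides at B3LYP-D3(BJ)/def2-SVP in the gas phase that comes to 8.6 kcal/mol.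

Next, the same basis set with the dispersion term taken away. This single point has a barrier in electronic energy above the reactant at its lowest located minimum at B3LYP/def2-SVP//B3LYP-D3(BJ)/def2-SVP in the gas phase that comes to 20.1 kcal/mol. At B3LYP-D3(BJ)/def2-SVP, in electronic energy, the D3(BJ) dispersion term moves the barrier, counted from the reactant at its lowest located minimum, by 0.5 kcal/mol, which counts as about the same. Beside that barrier stands a reaction energy in electronic energy between the separate, relaxed molecules of the two sides at B3LYP/def2-SVP//B3LYP-D3(BJ)/def2-SVP in the gas phase that comes to 2.5 kcal/mol.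

Then the dispersion term comes back and only the basis set changes. Now the step has a barrier in electronic energy above the reactant at its lowest located minimum at B3LYP-D3(BJ)/def2-TZVP//B3LYP-D3(BJ)/def2-SVP in the gas phase that comes to 25.0 kcal/mol. Going from B3LYP-D3(BJ)/def2-SVP to B3LYP-D3(BJ)/def2-TZVP//B3LYP-D3(BJ)/def2-SVP, in electronic energy in the gas phase, raises the barrier, counted from the reactant at its lowest located minimum, by 5.4 kcal/mol. The products come in with a reaction energy in electronic energy between the separate, relaxed molecules of the two sides at B3LYP-D3(BJ)/def2-TZVP//B3LYP-D3(BJ)/def2-SVP in the gas phase that comes to 13.8 kcal/mol.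

Two further levels remain, each with a functional and a basis set of its own. The first of them has a barrier in electronic energy above the reactant at its lowest located minimum at M06-2X/6-311+G(d,p)//B3LYP-D3(BJ)/def2-SVP in the gas phase that comes to 27.8 kcal/mol. Going from B3LYP-D3(BJ)/def2-SVP to M06-2X/6-311+G(d,p)//B3LYP-D3(BJ)/def2-SVP, in electronic energy in the gas phase, raises the barrier, counted from the reactant at its lowest located minimum, by 8.2 kcal/mol. Its products come in with a reaction energy in electronic energy between the separate, relaxed molecules of the two sides at M06-2X/6-311+G(d,p)//B3LYP-D3(BJ)/def2-SVP in the gas phase that comes to 13.4 kcal/mol.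

The second has a barrier in electronic energy above the reactant at its lowest located minimum at ωB97X-D/6-311+G(d,p)//B3LYP-D3(BJ)/def2-SVP in the gas phase that comes to 29.0 kcal/mol. Going from B3LYP-D3(BJ)/def2-SVP to ωB97X-D/6-311+G(d,p)//B3LYP-D3(BJ)/def2-SVP, in electronic energy in the gas phase, raises the barrier, counted from the reactant at its lowest located minimum, by 9.4 kcal/mol. Its products come in with a reaction energy in electronic energy between the separate, relaxed molecules of the two sides at ωB97X-D/6-311+G(d,p)//B3LYP-D3(BJ)/def2-SVP in the gas phase that comes to 12.3 kcal/mol.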